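`C=C/[CH:2]=[N+:3](\C)[CH2-:4].c1cncc([C:7]#[CH:6])c1>>C=C[C@@H:2]1[N:3](C)[CH2:4][C:7](c2cccnc2)=[CH:6]1`

`C=C/[CH:2]=[N+:3](\C)[CH2-:4].CO[C:7]#[CH:6]>>C=C[C@@H:2]1[N:3](C)[CH2:4][C:7](OC)=[CH:6]1`

Taken from left to right as drawn, the one reaction is a 1,3-dipolar cycloaddition of an azomethine ylide to an alkyne and so is the other.

Both reactions have the same azomethine ylide on the left-hand side, `C=C/[CH:2]=[N+:3](/[CH2-:4])C`: C2 carries a vinyl group, N3 carries a methyl group and the positive formal charge, C4 is a methylene end with the negative formal charge, and C2-N3 is drawn as a double bond. Beside it stands a terminal alkyne with hydrogen on C6: `[CH:6]#[C:7]c1cccnc1` in the 3-pyridyl member, `[CH:6]#[C:7]OC` in the methoxy member. The right-hand side holds one molecule in each case, `C=C[C@H:2]1[CH:6]=[C:7](c2cccnc2)[CH2:4][N:3]1C` for the 3-pyridyl member and `C=C[C@H:2]1[CH:6]=[C:7](OC)[CH2:4][N:3]1C` for the methoxy member, with a five-membered ring of C2, N3, C4, C7 and C6 and no formal charges. The right-hand side has two bonds that the left-hand side lacks: C2-C6 and C4-C7 form. C2-N3 drops to a single bond, and C6-C7, triple on the left-hand side, is a double bond in the ring. The one group that is changed sits on C7, an atom whose bonds change, on both sides: on an alkyne carbon on the left-hand side, on a ring carbon bonded to C4 and C6 on the right-hand side. In the 3-pyridyl member the group is joined to C7 through a ring carbon, in the methoxy member through oxygen.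

Reaction energies are ranked with their signs, the more negative being the lower, and not ranked at 1.0 kcal/mol or less apart; reactants and products keep the structures optimised at B3LYP-D3(BJ)/def2-SVP, at whichever level their energy is computed; gas phase and electronic energy are common to the four reaction energies; for both members the reaction energy is taken between the separate, relaxed molecules of the two sides, right-hand side less left-hand side.

At M06-2X/def2-TZVP, -77.2 kcal/mol is computed as the reaction energy of the 3-pyridyl member, -87.4 kcal/mol as that of the methoxy member, so that the methoxy member lies 10.2 kcal/mol lower.

The 3-pyridyl member's reaction energy at ωB97M-V/def2-TZVP amounts to -83.9 kcal/mol, the methoxy member's to -94.4 kcal/mol; the methoxy member's reaction energy is the lower of the two, by 10.5 kcal/mol.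

On paper, the methoxy member's reaction forwards and the 3-pyridyl member's backwards add up to an exchange, whose energy is the methoxy member's reaction energy less the 3-pyridyl member's.

The 3-pyridyl member's reaction energy shifts by -6.7 kcal/mol between M06-2X/def2-TZVP and ωB97M-V/def2-TZVP; the methoxy member's shifts by -7.0 kcal/mol; the difference was -10.2 kcal/mol and becomes -10.5 kcal/mol: a change of 0.3 kcal/mol.

From 374 reactions of this class 545 pairs were formed and counted: the median shift of a reaction energy is 5.4 kcal/mol in size, the median change of a difference 0.3 kcal/mol; eight in ten differences change by 0.9 kcal/mol or less; ranking is possible at M06-2X/def2-TZVP for 467 pairs: at ωB97M-V/def2-TZVP the ranking comes out the same in 461, opposite in none, too close to call in 6; this pair was itself counted.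

If the pair is a new one of this class, carry the difference at M06-2X/def2-TZVP over unchanged; eight times out of ten the difference at ωB97M-V/def2-TZVP lies within 0.9 kcal/mol of that; the lower member stays the lower in 461 of 467 pairs that can be ranked; for a single reaction energy the median shift is 5.4 kcal/mol, two times the difference's 0.3 kcal/mol or more; agreement between the two settings is counted; the accuracy of either level is a separate matter.

The rule, applied to this pair, misses by 0.3 kcal/mol, within the 0.9 kcal/mol allowed; the ranking is the same both times: the methoxy member lies lower at M06-2X/def2-TZVP and at ωB97M-V/def2-TZVP.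

How often such an estimate holds was counted on some computed cases of the class; for further cases it may hold less often.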